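`[Rh+2:3]<-1<-2<-3<-4(<-[cH-]5[cH]4[cH]1[cH]2[cH]35)(<-[n:5]1c(C(=O)O)c(c(O)nc1-c1ccc(C(C)C)c[cH:1]1)O)[O:6]C(=[O:4])C(C)(C)C`

The organic partner is a pyrimidine held on Rh3 through N5, with a carboxylic acid on the carbon next to N5 and hydroxyl groups on the following carbons. On the carbon between its nitrogens sits a phenyl ring with an isopropyl group at the far end, and C1 is the ring carbon beside the junction. Here is the step: `[Rh+2:3]<-1<-2<-3<-4(<-[cH-]5[cH]4[cH]1[cH]2[cH]35)(<-[n:5]1c(C(=O)O)c(c(O)nc1-c1ccc(C(C)C)c[cH:1]1)O)[O:6]C(=[O:4])C(C)(C)C>>[Rh+2:3]<-1<-2<-3<-4<-5(<-[cH]6[cH]1[cH-]2[cH]3[cH]64)(<-[O:6]=C([OH:4])C(C)(C)C)[c:1]1c(-c2nc(O)c(O)c(C(=O)O)[n:5]25)ccc(c1)C(C)C`. The neural network potential OrbMol v2 provided energies and coordinates. In the starting complex Rh3 bears cyclopentadienyl and pivalate. The pivalate sits on the metal through O6, and O4 is its free oxygen. At the start C1 is within reach of Rh3, a contact that is not drawn. What happens here is a carbon-hydrogen cleavage at rhodium in which a bound carboxylate takes the hydrogen. By the drawing, Rh3-C1 and H1-O4 form, and C1-H1 breaks. The new ring at the finish runs through Rh3, C1, the junction carbon of the phenyl ring, the pyrimidine carbon and N5, and pivalic acid stays on the metal through O6. Opening the carboxylate chelate comes before this step and is not in the barrier. The system is a singly charged cation, computed without a counterion.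

The forecaster saw the drawing, the kind of step and a note on the starting form, and no number, and began from a cationic rhodium centre under an unsubstituted ring that donated less than a permethylated one. The pyrimidine, with its acid and hydroxyl groups, seemed a poor donor, which left the metal electrophilic and, the forecaster reasoned, made the carbon-hydrogen bond more acidic. With the carbon already touching the metal and the chelate already opened, only a short proton hop to the pendant oxygen remained, helped a little by the electron-releasing tert-butyl group. The remote isopropyl group seemed to count for little, and the barrier was judged low, well under that of a chelated carboxylate. On the product side the forecaster set a strong rhodium-aryl bond and the new metallacycle against ring strain and the weaker hold of a neutral acid compared with an anionic carboxylate, and judged the balance slightly downhill in the gas phase. The saddle point was pictured as fairly central but a little early, with the metal-carbon contact already near its final length and the carbon-hydrogen bond well stretched.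

Now the calculation, energies first. OrbMol v2 approximates ωB97M-V/def2-TZVPD; a small network taught at that level on similar steps corrected its electronic energies. The electronic energies hold no zero-point energy, and a hydrogen moves in this step. Barriers count from the starting minimum, as gas-phase electronic energy. The step needs a climb of 5.5 kcal/mol to the saddle point. The barrier is that of one initial conformer. On the barrier the forecaster said 8.0 kcal/mol, which is 2.5 kcal/mol too high. The step ends 15.5 kcal/mol below its start. The guess for the end minus the start, -3.0 kcal/mol, lay 12.5 kcal/mol too high.

Then the geometry, starting with the new bond to the metal. Rh3-C1 is 2.51 Å at the outset, 2.19 Å at the top and 2.01 Å at the finish. For Rh3-C1 at the saddle the guess, 2.19 Å, equals what was computed. The hydrogen in transit comes next. At the outset C1-H1 is 1.09 Å, at the top 1.28 Å. The forecast of 1.33 Å for C1-H1 in the transition structure proved 0.05 Å too long. At the top H1-O4 is 1.39 Å, at the finish 0.98 Å. The angle C1-H1-O4 is 165° at the top. The remaining contacts around the metal complete the picture. At the outset Rh3-N5 is 2.14 Å, at the top 2.14 Å, at the finish 2.13 Å. Rh3-O6 moves from 2.03 Å at the outset to 2.07 Å at the top and to 2.13 Å at the finish. Angles at the metal end the note. The angle N5-Rh3-C1 is 78° at the top and 80° at the finish. The angle O6-Rh3-C1 measures 102° at the top.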